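A: Start from the drawn structures. The amino member is `C[C:1](C)=[N:6]/[C:8](C)=[CH:5]/N` and the hydroxy member is `C[C:1](C)=[N:6]/[C:8](C)=[CH:5]/O`. C1 carries two methyl groups, C8 carries one, and N6 joins them.

B: And the group that varies?

A: It stands on C5, an atom that takes a new bond. C1-C5 forms, and the reacting atoms make a ring of four. For the amino member the whole change is `C[C:1](C)=[N:6]/[C:8](C)=[CH:5]/N>>C[C:1]1(C)[N:6]=[C:8](C)[CH:5]1N`.

B: What would one expect from the structures alone?

A: The forecaster reasoned that the group on C5 feeds its lone pair into the open chain of the reactant. It thought the amino group should do this more strongly than the hydroxy group. The forecaster argued that the turning of C5 on the way to the ring would cut this donation off. The amino reactant was therefore expected to pay the greater price. The forecaster judged that a polarised transition state, helped by a strong donor, should count for less. It also thought the smaller hydroxy group would ease the motion near C1. The hydroxy member was expected to have the lower barrier.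

B: Then the energies. On what footing?

A: Throughout, energies are given in electronic energy at ωB97M-V/def2-TZVP//B3LYP-D3(BJ)/def2-SVP in the gas phase, unless something else is named, and a barrier is counted from the minimum at the reactant end of the path. The calculation gives this result: the barrier in electronic energy above the minimum at the reactant end of the path at ωB97M-V/def2-TZVP//B3LYP-D3(BJ)/def2-SVP in the gas phase of the hydroxy member lies 1.4 kcal/mol above that of the amino member.

B: On the order of the two barriers?

A: The blind forecast that the hydroxy member would have the lower barrier does not hold: the barrier in electronic energy above the minimum at the reactant end of the path at ωB97M-V/def2-TZVP//B3LYP-D3(BJ)/def2-SVP in the gas phase for the amino member, 32.7 kcal/mol, is lower than that for the hydroxy member, 34.1 kcal/mol.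

B: And on the gap?

A: The blind forecast of 2.0 kcal/mol for the gap by which the hydroxy member would lie below the other, both barriers taken in electronic energy above the minimum at the reactant end of the path at ωB97M-V/def2-TZVP//B3LYP-D3(BJ)/def2-SVP in the gas phase, came out 3.4 kcal/mol too large.

B: Now the transition states. The changed group stands on C5. How far has the new bond come?

A: A word on terms: by bond order is meant the Wiberg bond order in the IAO basis, by charge the IAO charge, at B3LYP-D3(BJ)/def2-SVP. For the new bond the calculation finds that the share of its change in bond order that C1-C5 has made at the transition state of the amino member, 46%, and that at the transition state of the hydroxy member, 47%, are about the same. As to position on the path, the transition state is central in both members.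

B: What charge sits on C5 itself?

A: According to the calculation, the charge on C5 at the transition state of the amino member, -0.10 e, is more negative than that at the transition state of the hydroxy member, -0.01 e.

B: And on the other end of the new bond?

A: The calculation shows C1 with a charge of 0.13 e at the transition state of the amino member, and on the other side C1 with a charge of 0.15 e at the transition state of the hydroxy member.

B: Where does each step end?

A: By the calculation, the reaction energy in electronic energy between the minima at the two ends of the path at ωB97M-V/def2-TZVP//B3LYP-D3(BJ)/def2-SVP in the gas phase for the amino member, 0.9 kcal/mol, and that for the hydroxy member, 0.6 kcal/mol, are about the same.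

B: What do the barriers look like at the level of the geometries?

A: There the calculation gives a barrier for the amino member of 33.4 kcal/mol in electronic energy above the minimum at the reactant end of the path at B3LYP-D3(BJ)/def2-SVP in the gas phase. Beside it stands a barrier for the hydroxy member of 35.4 kcal/mol in electronic energy above the minimum at the reactant end of the path at B3LYP-D3(BJ)/def2-SVP in the gas phase.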